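When someone quotes "the barrier" of this step, which number do they mean?

Let us begin with the drawing: `C/[N:8]=[C:7](\c1ccc(C#N)cc1)[O:5][c:2]1ccccc1>>C[N:8]([C:7](c1ccc(C#N)cc1)=[O:5])[c:2]1ccccc1`. On the left, the phenyl ring is bound through its carbon C2 to O5. O5 sits on C7, and C7 also carries a benzene ring with a cyano group at its para position. C7 is double-bonded to N8, and N8 bears a methyl group. On the right, the same phenyl ring sits on N8, and O5 is a carbonyl oxygen on C7. So C2-N8 forms and C2-O5 breaks. O5-C7 rises to a double bond, and C7-N8 drops to a single bond.

As drawn, from left to right, this step is a Chapman rearrangement.

From the structures, the forecaster pictured N8 using its lone pair to attack C2. The forecaster reasoned that the geometry would force a poor angle of approach. It expected the migrating phenyl ring to help only weakly with the negative charge on C2, since the ring had no electron-withdrawing group to offer. The forecaster reasoned that exchanging a carbon-nitrogen double bond and a carbon-oxygen single bond for a carbon-oxygen double bond and a carbon-nitrogen single bond would be favourable. It expected the product amide to be the sink of the step.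

To put numbers on all this, the level is ωB97M-V/def2-TZVP//B3LYP-D3(BJ)/def2-SVP in the gas phase and the energies are given in electronic energy, unless something else is named; a barrier is counted from the reactant at its lowest located minimum. The calculation gives a barrier in electronic energy above the reactant at its lowest located minimum at ωB97M-V/def2-TZVP//B3LYP-D3(BJ)/def2-SVP in the gas phase that comes to 41.5 kcal/mol. On the height of this climb, the blind forecast of 40.0 kcal/mol for the barrier in electronic energy above the reactant at its lowest located minimum at ωB97M-V/def2-TZVP//B3LYP-D3(BJ)/def2-SVP in the gas phase came out 1.5 kcal/mol too low, which counts as a hit.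

One saddle point can carry several numbers, so let us walk through them, starting from that bare electronic energy. Adding zero-point energy leads to a barrier in electronic energy with zero-point energy above the reactant at its lowest located minimum at ωB97M-V/def2-TZVP//B3LYP-D3(BJ)/def2-SVP in the gas phase that comes to 39.9 kcal/mol. Enthalpy comes next, with a barrier in enthalpy above the reactant at its lowest located minimum at ωB97M-V/def2-TZVP//B3LYP-D3(BJ)/def2-SVP in the gas phase that comes to 39.8 kcal/mol. Free energy then enters as a barrier in free energy (harmonic, 1 atm) above the reactant at its lowest located minimum at ωB97M-V/def2-TZVP//B3LYP-D3(BJ)/def2-SVP in the gas phase that comes to 40.6 kcal/mol. Handling the low modes after Grimme brings a barrier in free energy (low modes after Grimme, 1 atm) above the reactant at its lowest located minimum at ωB97M-V/def2-TZVP//B3LYP-D3(BJ)/def2-SVP in the gas phase that comes to 40.2 kcal/mol.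

The standard state says at which pressure or concentration the molecules are counted: a gas at a fixed pressure, or a dissolved species at a fixed concentration. On the concentration scale, the harmonic treatment stands at a barrier in free energy (harmonic, 1 M) above the reactant at its lowest located minimum at ωB97M-V/def2-TZVP//B3LYP-D3(BJ)/def2-SVP in the gas phase that comes to 40.6 kcal/mol. The Grimme treatment on that scale stands at a barrier in free energy (low modes after Grimme, 1 M) above the reactant at its lowest located minimum at ωB97M-V/def2-TZVP//B3LYP-D3(BJ)/def2-SVP in the gas phase that comes to 40.2 kcal/mol.

Now the level of theory. With the saddle point and the minima on both sides kept as optimised at B3LYP-D3(BJ)/def2-SVP, the barrier in electronic energy above the reactant at its lowest located minimum in the gas phase comes to 40.5 kcal/mol at B3LYP-D3(BJ)/def2-SVP, 40.7 kcal/mol at B3LYP/6-31G(d), 39.2 kcal/mol at PBE0-D3(BJ)/def2-SVP, 41.7 kcal/mol at ωB97X-D/def2-TZVP and 41.5 kcal/mol at ωB97M-V/def2-TZVP. Taking the methods one at a time, in electronic energy in the gas phase, the change from B3LYP-D3(BJ)/def2-SVP to B3LYP/6-31G(d)//B3LYP-D3(BJ)/def2-SVP moves the barrier, counted from the reactant at its lowest located minimum, by 0.2 kcal/mol, which counts as about the same. Next, in electronic energy in the gas phase, the change from B3LYP-D3(BJ)/def2-SVP to PBE0-D3(BJ)/def2-SVP//B3LYP-D3(BJ)/def2-SVP lowers the barrier, counted from the reactant at its lowest located minimum, by 1.3 kcal/mol. Finally, in electronic energy in the gas phase, the change from B3LYP-D3(BJ)/def2-SVP to ωB97X-D/def2-TZVP//B3LYP-D3(BJ)/def2-SVP raises the barrier, counted from the reactant at its lowest located minimum, by 1.2 kcal/mol.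

Where does the step lead? The ends of the path give a reaction energy in electronic energy between the minima at the two ends of the path at ωB97M-V/def2-TZVP//B3LYP-D3(BJ)/def2-SVP in the gas phase that comes to -16.7 kcal/mol. A second figure is a reaction energy in electronic energy between the minima at the two ends of the path at B3LYP-D3(BJ)/def2-SVP in the gas phase that comes to -17.7 kcal/mol. The separate molecules give a reaction energy in electronic energy between the separate, relaxed molecules of the two sides at ωB97M-V/def2-TZVP//B3LYP-D3(BJ)/def2-SVP in the gas phase that comes to -20.7 kcal/mol. The blind forecast of -18.0 kcal/mol for the reaction energy in electronic energy between the separate, relaxed molecules of the two sides at ωB97M-V/def2-TZVP//B3LYP-D3(BJ)/def2-SVP in the gas phase came out 2.7 kcal/mol too high.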